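I start with `Fc1ccc(/[CH:5]=[CH:3]\[CH2:4][O:7][CH:9]=[CH2:1])cc1` and look at what sits where. C5 carries the fluorophenyl ring and is double-bonded to C3. C3 is joined to the methylene C4, and C4 hangs on O7. O7 leads to the vinyl group, C9 and then the terminal C1. I count six atoms in a chain, so the ends can meet.

I commit to the bond changes. C1-C5 forms. O7-C4 breaks. C9-O7 rises to a double bond, which gives the aldehyde. C4-C3 rises to a double bond, which gives the terminal vinyl group. C1-C9 drops to a single bond. C3-C5 drops to a single bond. The product is `Fc1ccc([C@@H:5]([CH2:1][CH:9]=[O:7])[CH:3]=[CH2:4])cc1`, with the aryl ring now on a saturated stereocentre. At the transition state the reacting atoms form a ring of six atoms, a chair.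

Now the estimate made from the structures alone. The forecaster reasoned that the aryl group on C5 should stabilise the character developing there and so bring the barrier down. It reasoned that the cis alkene would push the aryl group into a pseudoaxial place and take back part of that help. The forecaster expected the lost link between ring and alkene to cost something at the saddle point and in the product. The new carbonyl group should make the reaction release energy, and the forecaster thought that the terminal alkene would trim this.

I need a convention for energies: energies are given in electronic energy at ωB97M-V/def2-TZVP//B3LYP-D3(BJ)/def2-SVP in the gas phase, unless something else is named, and a barrier is counted from the reactant at its lowest located minimum. For the height of the saddle point I get a barrier of 36.2 kcal/mol in electronic energy above the reactant at its lowest located minimum at ωB97M-V/def2-TZVP//B3LYP-D3(BJ)/def2-SVP in the gas phase. On the climb, the blind forecast of 27.0 kcal/mol for the barrier in electronic energy above the reactant at its lowest located minimum at ωB97M-V/def2-TZVP//B3LYP-D3(BJ)/def2-SVP in the gas phase was 9.2 kcal/mol too low. The blind forecast of -16.0 kcal/mol for the reaction energy in electronic energy between the separate, relaxed molecules of the two sides at ωB97M-V/def2-TZVP//B3LYP-D3(BJ)/def2-SVP in the gas phase was 0.4 kcal/mol too low, which counts as a hit.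

Next I change the kind of energy. With vibrations at their lowest level, going from electronic energy to electronic energy with zero-point energy at B3LYP-D3(BJ)/def2-SVP in the gas phase lowers the barrier, counted from the reactant at its lowest located minimum, by 1.9 kcal/mol. One step on, going from electronic energy to enthalpy at B3LYP-D3(BJ)/def2-SVP in the gas phase lowers the barrier, counted from the reactant at its lowest located minimum, by 2.1 kcal/mol. Then I reach a barrier of 35.1 kcal/mol in free energy (harmonic, 1 atm) above the reactant at its lowest located minimum at ωB97M-V/def2-TZVP//B3LYP-D3(BJ)/def2-SVP in the gas phase. Treating the soft vibrations separately yields a barrier of 34.9 kcal/mol in free energy (low modes after Grimme, 1 atm) above the reactant at its lowest located minimum at ωB97M-V/def2-TZVP//B3LYP-D3(BJ)/def2-SVP in the gas phase. The standard state of a free energy for dissolved species is a fixed concentration of one mole per litre in place of a fixed gas pressure. That choice leaves me with a barrier of 34.9 kcal/mol in free energy (low modes after Grimme, 1 M) above the reactant at its lowest located minimum at ωB97M-V/def2-TZVP//B3LYP-D3(BJ)/def2-SVP in the gas phase.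

Same geometries, other levels: the barrier in electronic energy above the reactant at its lowest located minimum in the gas phase, always with the saddle point and the minima on both sides as optimised at B3LYP-D3(BJ)/def2-SVP, comes to 30.6 kcal/mol at B3LYP-D3(BJ)/def2-SVP, 36.5 kcal/mol at M06-2X/6-311+G(d,p), 37.4 kcal/mol at M06-2X/def2-TZVP, 36.2 kcal/mol at ωB97X-D/def2-TZVP and 36.2 kcal/mol at ωB97M-V/def2-TZVP. Against the geometry's own level, going from B3LYP-D3(BJ)/def2-SVP to M06-2X/def2-TZVP//B3LYP-D3(BJ)/def2-SVP, in electronic energy in the gas phase, raises the barrier, counted from the reactant at its lowest located minimum, by 6.8 kcal/mol. Likewise, going from B3LYP-D3(BJ)/def2-SVP to ωB97X-D/def2-TZVP//B3LYP-D3(BJ)/def2-SVP, in electronic energy in the gas phase, raises the barrier, counted from the reactant at its lowest located minimum, by 5.6 kcal/mol.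

The medium comes at the end. For acetonitrile, going from the gas phase to the SMD (solvation model based on density) continuum model of acetonitrile at B3LYP-D3(BJ)/def2-SVP, in electronic energy, lowers the barrier, counted from the reactant at its lowest located minimum, by 1.4 kcal/mol. For toluene, going from the gas phase to the SMD (solvation model based on density) continuum model of toluene at B3LYP-D3(BJ)/def2-SVP, in electronic energy, moves the barrier, counted from the reactant at its lowest located minimum, by 0.6 kcal/mol, which counts as about the same.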